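`c1ccc[cH:2][c:4]1-[c:10]1[n:8](-[c:11]2[c:1]([Cl:5])ccc[cH:6]2)[c:9]2[CH2:3]CCc2c1`

Look first at the rings: a central pyrrole ring carries a benzene ring on N8, a second benzene ring on C10, and a saturated carbon ring fused along its edge at C9. Here it is: `c1ccc[cH:2][c:4]1-[c:10]1[n:8](-[c:11]2[c:1]([Cl:5])ccc[cH:6]2)[c:9]2[CH2:3]CCc2c1`. You asked about the bond N8-C11, which joins the pyrrole to the chlorine-bearing benzene ring. What happens here is the passage of two joined aromatic rings through one plane. The pyrrole and that benzene ring are the pair to follow. The source of the structures and energies is a neural network potential named OrbMol v2. Now read the neighbours of the turning bond off the drawing. Around N8-C11, C1 bears a chlorine, C6 bears a hydrogen, C10 bears an aryl ring and C9 belongs to a fused ring. The phenyl ring on C10 is attached through C4, and H3 sits on the ring carbon bonded to C9.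

The drawing leaves the passage itself open. When the pair of rings share a plane, which atoms face which? How far does the twist travel? Which contacts get tight on each side, and do the bond N8-C11 or the angle at C11 give way? Does the phenyl ring on C10 stay put? What does the whole passage cost, and do the start and the end differ in energy?

Take the shape first. In the flat form C10 lines up with C6, and C9 with C1. The twist about N8-C11 moves from about 65° at the start to 7° at the transition state and to about 65° at the end. At the transition state the torsion angle C10-N8-C11-C1 comes to -171°. Now the contacts. Where C10 passes C6, the nearest approach is C4···H6 at 2.08 Å. At the transition state, where C9 meets C1, H3···Cl5 is down to 2.57 Å. Then the framework around the bond. At the saddle point N8-C11 is 1.44 Å; it is 1.42 Å at the start and 1.42 Å at the end. The angle N8-C11-C6 goes from 120° at the start to 118° at the saddle point and to 120° at the end. The group joined through C10-C4 turns as well. The potential imitates ωB97M-V in def2-TZVPD. Now the energies, the answer to your question. Barriers count from the starting form, as gas-phase electronic energy. The path carries a barrier of 24.8 kcal/mol. The path was traced from one initial conformer. The end minus the start is 0.1 kcal/mol, too little to call one the lower. Only this passage was computed, not the one that brings C10 past C1.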